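`COc1ccccc1[C:2]#[N+:8][CH-:4]/[CH:3]=[CH:1]/C`

Let us begin with what hangs on the atoms in play. C2 carries a benzene ring with a methoxy group on the neighbouring ring carbon. C1 carries a methyl group and a hydrogen, and C3 and C4 each carry one hydrogen. N8 bears the formal positive charge and C4 the formal negative charge. Here is the whole step on the board: `COc1ccccc1[C:2]#[N+:8][CH-:4]/[CH:3]=[CH:1]/C>>COc1ccccc1[C:2]1=[N:8][CH:4]=[CH:3][C@H:1]1C`.

The step drawn here, read from left to right, is a 1,5-electrocyclisation of a C-vinyl nitrile ylide.

Now we read the drawing atom by atom. The chain C2, N8, C4, C3, C1 has C2 and C1 as its two ends, so joining them closes a five-membered ring. C2-C1 forms. C3-C1 drops to a single bond, and C4-C3 rises to a double bond. C2-N8 is drawn triple on the left and double on the right. The formal charges on N8 and C4 are gone from the product, and C1 ends up with four different substituents.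

So what height do we write beside the arrow? One saddle point can be quoted as several numbers, all correct. Which kind of energy are we quoting, and where does the barrier stand as we go from one kind to the next?

We write down the setting, unless another is named: electronic energy, ωB97M-V/def2-TZVP//B3LYP-D3(BJ)/def2-SVP, the gas phase, with a barrier measured from the minimum at the reactant end of the path. For the bare electronic energy, the calculation finds a barrier of 9.5 kcal/mol in electronic energy above the minimum at the reactant end of the path at ωB97M-V/def2-TZVP//B3LYP-D3(BJ)/def2-SVP in the gas phase.

Zero-point energy is the vibrational energy that a molecule keeps even in its lowest vibrational state. With that term included, the saddle point carries a barrier of 9.3 kcal/mol in electronic energy with zero-point energy above the minimum at the reactant end of the path at ωB97M-V/def2-TZVP//B3LYP-D3(BJ)/def2-SVP in the gas phase. Enthalpy comes next on the board, where we have a barrier of 8.7 kcal/mol in enthalpy above the minimum at the reactant end of the path at ωB97M-V/def2-TZVP//B3LYP-D3(BJ)/def2-SVP in the gas phase. Harmonic free energy comes out as a barrier of 10.0 kcal/mol in free energy (harmonic, 1 atm) above the minimum at the reactant end of the path at ωB97M-V/def2-TZVP//B3LYP-D3(BJ)/def2-SVP in the gas phase. Treating the low modes after Grimme, we write a barrier of 9.9 kcal/mol in free energy (low modes after Grimme, 1 atm) above the minimum at the reactant end of the path at ωB97M-V/def2-TZVP//B3LYP-D3(BJ)/def2-SVP in the gas phase.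

Then comes the standard state, the last entry on our list. The harmonic treatment there gives a barrier of 10.0 kcal/mol in free energy (harmonic, 1 M) above the minimum at the reactant end of the path at ωB97M-V/def2-TZVP//B3LYP-D3(BJ)/def2-SVP in the gas phase. With the low modes after Grimme, we arrive at a barrier of 9.9 kcal/mol in free energy (low modes after Grimme, 1 M) above the minimum at the reactant end of the path at ωB97M-V/def2-TZVP//B3LYP-D3(BJ)/def2-SVP in the gas phase.

Where does the step lead once the ring has closed? The step has a -48.0 kcal/mol reaction energy in electronic energy between the minima at the two ends of the path at ωB97M-V/def2-TZVP//B3LYP-D3(BJ)/def2-SVP in the gas phase. It also has a -38.8 kcal/mol reaction energy in electronic energy between the minima at the two ends of the path at B3LYP-D3(BJ)/def2-SVP in the gas phase.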